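`F[C:7](=[CH2:5])[CH:9]=[O:3].C1CO[CH:4]=[CH:6]C1>>F[C:7]1=[CH:9][O:3][C@H:6]2CCCO[C@H:4]2[CH2:5]1`

`Cl[C:7](=[CH2:5])[CH:9]=[O:3].C1CO[CH:4]=[CH:6]C1>>Cl[C:7]1=[CH:9][O:3][C@H:6]2CCCO[C@H:4]2[CH2:5]1`

Read from left to right, both reactions drawn here are of one class: each is a hetero-Diels-Alder reaction of a heterodiene with an alkene.

Same in both the fluoro member and the chloro member: the alkene `[CH:6]1=[CH:4]OCCC1`, a six-membered cyclic enol ether. Its double bond joins C4 and C6, and C4 carries the ring oxygen. Also the same is the four-atom chain of the heterodiene, an enal: a terminal methylene carbon C5 doubly bonded to C7, then the aldehyde carbon C9 doubly bonded to O3. Two bonds form, C5-C4 and O3-C6, and nothing drawn as a single bond breaks. C5-C7 drops to a single bond, C9-O3 drops to a single bond, C4-C6 drops to a single bond, and C7-C9 rises to a double bond.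

The one change is the halogen on C7: fluorine in the fluoro member, chlorine in the chloro member. C7 is in neither new bond. It is directly bonded to C5, one end of the new bond C5-C4, and to C9.

Each product is a fused bicycle of two six-membered rings sharing C4 and C6. The new ring runs O3, C6, C4, C5, C7, C9 and keeps the halogen on its alkene carbon C7. The other ring is the old enol ether ring, now saturated.

Two barriers that lie 1.0 kcal/mol or less apart count as too close to call; the barriers are given at B3LYP-D3(BJ)/def2-SVP, in the gas phase, all of them; a barrier means, for both members, the height above the separated molecules; both kinds of energy are computed on one set of geometries, optimised at B3LYP-D3(BJ)/def2-SVP, with the harmonic frequencies from there; for the free energies every molecule counts as an ideal gas at 1 atm and 298.15 K; two freely moving molecules have become one body at the saddle point, which trades translation and rotation for vibration, and the free energy counts this trade where the electronic energy does not.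

In electronic energy the barrier is 22.9 kcal/mol for the fluoro member and 20.3 kcal/mol for the chloro member; the gap is 2.6 kcal/mol, and the lower barrier is the chloro member's.

The barriers in free energy are 37.4 kcal/mol for the fluoro member and 34.9 kcal/mol for the chloro member: the chloro member has the lower barrier, by 2.5 kcal/mol.

From electronic energy to free energy the fluoro member's barrier moves by +14.5 kcal/mol and the chloro member's by +14.6 kcal/mol: the gap (the chloro member's barrier less the fluoro member's) goes from -2.6 kcal/mol to -2.5 kcal/mol and so moves by 0.1 kcal/mol.

Across 110 counted pairs of 138 reactions in this class, the sizes of the moves have these medians: 14.5 kcal/mol for a barrier, 0.2 kcal/mol for a gap; for eight of ten gaps the move is 0.4 kcal/mol or less; taken over the 65 pairs whose gap is called in electronic energy: the same order in free energy in 64, the other order in none, too close to call in 1; this pair is among those counted.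

Where a further pair of the class comes in, the gap in free energy is estimated as the gap in electronic energy, plus or minus 0.4 kcal/mol in eight cases of ten; a single barrier is another matter: its median move, 14.5 kcal/mol, is at least twice the gap's, 0.2 kcal/mol; the 0.4 kcal/mol comes from the spread of the gaps' moves and says nothing of the error of the harmonic treatment.

Here the gap moves by 0.1 kcal/mol, which is within the allowance of 0.4 kcal/mol; the chloro member has the lower barrier in electronic energy and in free energy alike: the order holds.

How often such an estimate holds was counted on some computed cases of the class; for further cases it may hold less often.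

B3LYP-D3(BJ)/def2-SVP puts the electronic barriers too low: on the same geometries ωB97M-V/def2-TZVP gives 30.5 kcal/mol for the fluoro member and 27.5 kcal/mol for the chloro member.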